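Frontier orbital energies open the analysis of the step `c1ccc([C:1]#[N+:2][S-:4])cc1.c1cc([CH:8]=[CH2:3])co1>>c1ccc([C:1]2=[N:2][S:4][CH2:3][C@@H:8]2c2ccoc2)cc1`, in which partner A is `[S-:4][N+:2]#[C:1]c1ccccc1`, which bears C1, N2 and S4, and partner B is `[CH2:3]=[CH:8]c1ccoc1`, which bears C3 and C8. As drawn, from left to right, this step is a 1,3-dipolar cycloaddition of a nitrile sulfide to an alkene. Partner A has the HOMO of partner A at -5.7 eV at B3LYP-D3(BJ)/def2-SVP and the LUMO of partner A at -1.9 eV at B3LYP-D3(BJ)/def2-SVP. Partner B has the HOMO of partner B at -6.1 eV at B3LYP-D3(BJ)/def2-SVP and the LUMO of partner B at -0.6 eV at B3LYP-D3(BJ)/def2-SVP. Which filled orbital lies closer to which empty one? Of the two pairings, the gap from the HOMO of partner B to the LUMO of partner A at B3LYP-D3(BJ)/def2-SVP, 4.2 eV, is smaller than the gap from the HOMO of partner A to the LUMO of partner B at B3LYP-D3(BJ)/def2-SVP, 5.2 eV.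

The structures state what has to change. In partner A, C1 carries the phenyl ring and is triple-bonded to N2, and N2 bears S4; the drawing places a formal positive charge on N2 and a formal negative charge on S4. In partner B, C8 carries the five-membered oxygen ring and is double-bonded to the methylene end, C3. The product holds a new five-membered ring of C1, N2, S4, C3 and C8, with neither formal charge left. Two bonds form, C1-C8 and S4-C3. C8-C3 drops to a single bond, and C1-N2 is drawn triple on the left and double on the right. Does the path pass through an intermediate? How far has each new bond come at the saddle point, and what does it cost to bend each partner into shape?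

On the first question, the path has a single stage. The optimised saddle point, with a single imaginary frequency of 389i cm-1, has 2.26 Å for C1-C8 and 2.54 Å for S4-C3 at the transition state. The product end has C1-C8 at 1.54 Å at the product end of the path and S4-C3 at 1.85 Å. For the electronic changes along the way, the charges are IAO charges and the bond orders are of Wiberg's kind, in the IAO basis, at B3LYP-D3(BJ)/def2-SVP. The new bonds appear at the saddle point as C1-C8 with a bond order of 0.28 at the transition state and S4-C3 with a bond order of 0.36, while the two drawn multiple bonds appear as C1-N2 with a bond order of 2.14 and C8-C3 with a bond order of 1.53. In terms of progress, C1-C8 stands at 30% of its change in bond order, and S4-C3 stands at 37% of its change in bond order. Where does this place the structure between the two ends? Here on average the two forming bonds stand at 33% of their change in bond order, and the saddle point is early.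

Which atoms change their charge on the way there? S4 carries -0.11 e on S4 at the reactant end of the path and 0.05 e on S4 at the transition state. C8 carries -0.13 e on C8 at the reactant end of the path and -0.17 e on C8 at the transition state.

The energies come next. The setting, unless another is named: electronic energy, PBE0-D3(BJ)/def2-SVP//B3LYP-D3(BJ)/def2-SVP, the gas phase, with a barrier measured from the separated molecules. For the bending of the two partners, the electronic distortion energy of partner A at B3LYP-D3(BJ)/def2-SVP in the gas phase, 18.9 kcal/mol, is larger than that of partner B, 7.0 kcal/mol. Opposite that cost stands an electronic interaction energy of -21.5 kcal/mol between the two distorted partners at the transition state at B3LYP-D3(BJ)/def2-SVP in the gas phase. How high is the barrier? The calculation finds a barrier that comes to 3.1 kcal/mol in electronic energy above the separated molecules at PBE0-D3(BJ)/def2-SVP//B3LYP-D3(BJ)/def2-SVP in the gas phase. Where does the step end? It closes with a reaction energy of -50.4 kcal/mol in electronic energy between the separate, relaxed molecules of the two sides at PBE0-D3(BJ)/def2-SVP//B3LYP-D3(BJ)/def2-SVP in the gas phase.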